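Start with what the drawing shows. The starting material is `C/[C:1](C[C:5](=O)[NH:8]N)=[N:6]/O`. C1 is an oxime carbon: it carries a methyl group, a double bond to N6, and a methylene group that links it to C5. N6 carries a hydroxyl group. C5 is a carbonyl carbon, bonded to that same methylene and to N8, and N8 bears one hydrogen and a terminal amino group. So the molecule has an oxime at one end and an acyl hydrazide at the other, with a single methylene between them.

The product is `C[C:1]1([N:6](O)[NH:8]N)C[C:5]1=O`. Here C1, the methylene carbon and C5 make a three-membered ring, and C5 is still a carbonyl carbon. N8 now sits on N6 and has left the carbonyl. Reading one drawing against the other, C5-C1 forms, N8-N6 forms, and N8-C5 breaks. C1-N6 drops to a single bond. The four reacting atoms C1, C5, N8 and N6 make up a ring of four atoms at the transition state.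

That leaves several questions. How high is the barrier for this swap? Where on the path does the transition state lie? Do the two new bonds change together or one after the other? And where does the old bond from the carbonyl carbon to nitrogen stand at each point?

Two conventions are needed for the walk along the path. For the energies, unless something else is named, an energy here is an electronic energy at B3LYP-D3(BJ)/def2-SVP in the gas phase, and a barrier is counted from the minimum at the reactant end of the path. For the bonds, charges are IAO charges and bond orders are Wiberg bond orders in the IAO basis.

The place to begin looking is the four-atom ring near the reactant end, with an eye on both gaps that have to close and on the bond that has to open. The calculation gives that at 24% of the stretch of the path in which the bonds change the electronic energy at B3LYP-D3(BJ)/def2-SVP in the gas phase is 84.7 kcal/mol above the minimum at the reactant end of the path, with C5-C1 at 1.93 Å (bond order 0.22), N8-N6 at 2.04 Å (0.19), N8-C5 at 1.50 Å (0.89).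

Next comes the top of the path. For this rearrangement the calculation gives a barrier of 99.7 kcal/mol in electronic energy above the minimum at the reactant end of the path at B3LYP-D3(BJ)/def2-SVP in the gas phase. Single-point energies on the same geometries give a barrier of 99.8 kcal/mol in electronic energy above the minimum at the reactant end of the path at ωB97M-V/def2-TZVP//B3LYP-D3(BJ)/def2-SVP in the gas phase. As for its position, the transition state comes at 38% of the stretch of the path in which the bonds change.

What about the sequence of the two new bonds? According to the calculation, along the path C5-C1 and N8-N6 change together.

What remains is the product end of the stretch. The things to check there are the three-membered ring, the new link between the two nitrogens, and the distance from N8 to the carbonyl carbon it started on. The calculation gives that at 100% of the stretch of the path in which the bonds change the electronic energy at B3LYP-D3(BJ)/def2-SVP in the gas phase is 86.1 kcal/mol above the minimum at the reactant end of the path, with C5-C1 at 1.50 Å (bond order 0.90), N8-N6 at 1.52 Å (0.90), N8-C5 at 2.33 Å (0.09).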